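How high is the barrier when methyl azide adds to methanesulfonyl cyanide, and how far does that barrier depend on the calculation? In `C[N:2]=[N+:8]=[N-:3]` a methyl group sits on N2, at one end of the azide chain N2, N8, N3. In `CS(=O)(=O)[C:4]#[N:9]` a methylsulfonyl group sits on C4, the carbon of the cyano group, whose other atom is N9. The step as drawn is `C[N:2]=[N+:8]=[N-:3].CS(=O)(=O)[C:4]#[N:9]>>CS(=O)(=O)[c:4]1[n:2](C)[n:8][n:3][n:9]1`. As drawn, from left to right, this step is a 1,3-dipolar cycloaddition of an organic azide to a cyano group.

N8 carries the formal positive charge of the azide, and N3, the free end of the chain, carries the formal negative charge. The sulfur next to C4 bears two oxygen atoms and a second methyl group. Two bonds form: N2-C4 joins the methyl-bearing nitrogen to the sulfonyl-bearing carbon, and N3-N9 joins the free end of the azide to the cyano nitrogen. C4-N9, a triple bond in the cyano group, becomes a ring bond. New in `C[n:2]1[n:8][n:3][n:9][c:4]1S(C)(=O)=O` is a five-membered tetrazole ring of C4, N2, N8, N3 and N9, in which N2 bears the methyl group and C4 the methylsulfonyl group.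

Both barriers are electronic energies in the gas phase, counted from the separated molecules, on geometries from B3LYP-D3(BJ)/def2-SVP. 6.2 kcal/mol at B3LYP-D3(BJ)/def2-SVP, 14.1 kcal/mol at ωB97M-V/def2-TZVP: this step's barrier moves by +7.9 kcal/mol between the two. In its class 31 steps are computed alike, median move +5.5 kcal/mol; eight of ten moves range from +4.8 kcal/mol to +8.6 kcal/mol: this step lies inside that span. For a next step computed alike expect the barrier at ωB97M-V/def2-TZVP within 3.1 kcal/mol of its barrier at B3LYP-D3(BJ)/def2-SVP plus the class's median: no fewer than eight of ten counted steps lay within the allowance. Left as they are, this step's two barriers are 7.9 kcal/mol apart; the class's median added gives a sum of 11.7 kcal/mol, 2.4 kcal/mol away: within the allowance. This step is itself among the 31 steps counted.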